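Let us put the reactant on the board and simply read it: `N[O:6][CH:3]1NO[C:4](=O)[O:2]1`. We have a ring of five atoms. C3 is a ring carbon carrying one hydrogen, and around it sit three heteroatoms: the ring nitrogen, the ring oxygen O2, and the exocyclic oxygen O6, which in turn bears an amino group. Going on from O2 we reach C4, the carbonyl carbon of the ring, and C4 is tied on its other side to the ring oxygen that is bonded to the nitrogen.

Now the product, `N[O:6][C:4](=O)ON[CH:3]=[O:2]`. The ring is gone. O6, still with its amino group, now sits on C4. O2 remains on C3 as the oxygen of a formyl group on nitrogen. Reading the two drawings against each other, C4-O6 forms, C4-O2 breaks, C3-O6 breaks, and C3-O2 rises to a double bond. The reacting atoms O6, C3, O2 and C4 close a ring of four atoms at the saddle point.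

What would somebody say who has only these drawings? The forecaster reasoned that a carbon with three heteroatoms on it should let one of them go readily, with the lone pairs of the remaining nitrogen and oxygen steadying the positive character that would develop. It expected C3-O6 to change before C4-O6, with O6 swinging over to the carbonyl carbon only afterwards. The forecaster pictured two recognisable stages through one saddle point. It expected the transition state to be central. For the height, the forecaster thought that separating the fragments with no solvent in a four-centre arrangement should cost energy, and that the donor atoms on C3 and the carbonyl at C4 should moderate that cost.

Now we walk the path itself, and we need two conventions before any number goes on the board. For the energies: unless something else is named, an energy here is an electronic energy at B3LYP-D3(BJ)/def2-SVP in the gas phase, and a barrier is counted from the minimum at the reactant end of the path. For the bonds: bond orders are Wiberg bond orders in the IAO basis.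

We look at the top of the path, with our eyes on the four-membered arrangement and its three single bonds. There, 48% into the stretch of the path in which the bonds change, the electronic energy at B3LYP-D3(BJ)/def2-SVP in the gas phase stands at 54.8 kcal/mol above the minimum at the reactant end of the path; C4-O6 is 1.84 Å long (bond order 0.41), C4-O2 is 1.90 Å long (0.36), C3-O6 is 1.70 Å long (0.54). On where the saddle point lies, the blind forecast that the transition state would be central holds: judged by how far the bond changes have come, the transition state is central.

How high is that, stated as a barrier? The calculation gives a barrier of 54.8 kcal/mol in electronic energy above the minimum at the reactant end of the path at B3LYP-D3(BJ)/def2-SVP in the gas phase. Single points on the same geometries yield a barrier of 56.6 kcal/mol in electronic energy above the minimum at the reactant end of the path at ωB97M-V/def2-TZVP//B3LYP-D3(BJ)/def2-SVP in the gas phase. The blind forecast of 35.0 kcal/mol for the barrier in electronic energy above the minimum at the reactant end of the path at B3LYP-D3(BJ)/def2-SVP in the gas phase lies 19.8 kcal/mol under the calculated value.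

Next we move toward the product end and look at the same three bonds again. In the computed path, 75% into the stretch of the path in which the bonds change, the electronic energy at B3LYP-D3(BJ)/def2-SVP in the gas phase stands at 37.5 kcal/mol above the minimum at the reactant end of the path; C4-O6 is 1.60 Å long (bond order 0.73), C4-O2 is 2.13 Å long (0.11), C3-O6 is 2.00 Å long (0.16).

Which of the two bonds at C4 moves when? For that pair, along the path C4-O6 lags behind C4-O2. As for the pair of bonds at O6, the blind forecast that C3-O6 would change before C4-O6 along the path has the numbers leaning in its favour: the bond orders put C3-O6 slightly ahead, though not by enough on every measure for a firm call. And about the shape of the whole path, the forecast that the path would run in two stages does not hold: the path runs in one stage.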